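In `COc1cccc[n:5]1.C=CC[CH2:8][Cl:4]>>C=CC[CH2:8][n+:5]1ccccc1OC.[Cl-:4]`, N5-C8 forms and C8-Cl4 breaks. I read the left side. N5 is the ring nitrogen of a six-membered ring, and a methoxy group stands on the ring carbon next to it. C8 is the end of a chain of four carbons with a terminal double bond, and it carries Cl4. I read the right side. N5 bears a formal positive charge and carries the chain, and Cl4 stands alone as chloride. Two neutral molecules go in, and two ions come out. The step drawn here, read from left to right, is a Menshutkin-type alkylation of an azine at nitrogen by an alkyl halide.

Now my questions. How high is the barrier? Which kind of energy do I quote it in? From which starting point do I count it?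

I fix my convention before any energy: the level is ωB97M-V/def2-TZVP//B3LYP-D3(BJ)/ma-def2-SVP (with p functions on hydrogen) in a conductor-like polarizable continuum model of acetonitrile and the energies are given in electronic energy, unless something else is named; a barrier is counted from the separated molecules; the geometries were optimised in that medium too.

I begin with the bare electronic energy, and the calculation hands me a barrier in electronic energy above the separated molecules at ωB97M-V/def2-TZVP//B3LYP-D3(BJ)/ma-def2-SVP (with p functions on hydrogen) in a conductor-like polarizable continuum model of acetonitrile that comes to 21.5 kcal/mol. Next is zero-point energy, where I note a barrier in electronic energy with zero-point energy above the separated molecules at ωB97M-V/def2-TZVP//B3LYP-D3(BJ)/ma-def2-SVP (with p functions on hydrogen) in a conductor-like polarizable continuum model of acetonitrile that comes to 21.7 kcal/mol. Enthalpy is the next kind, and I write down a barrier in enthalpy above the separated molecules at ωB97M-V/def2-TZVP//B3LYP-D3(BJ)/ma-def2-SVP (with p functions on hydrogen) in a conductor-like polarizable continuum model of acetonitrile that comes to 22.1 kcal/mol.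

Then I turn to free energy. The free energy of activation is the difference in Gibbs free energy between the saddle point and the starting state, and it is the quantity that enters the rate constant of transition state theory. Here I have a barrier in free energy (harmonic, 1 atm) above the separated molecules at ωB97M-V/def2-TZVP//B3LYP-D3(BJ)/ma-def2-SVP (with p functions on hydrogen) in a conductor-like polarizable continuum model of acetonitrile that comes to 32.3 kcal/mol. I switch the treatment of the low modes and note a barrier in free energy (low modes after Grimme, 1 atm) above the separated molecules at ωB97M-V/def2-TZVP//B3LYP-D3(BJ)/ma-def2-SVP (with p functions on hydrogen) in a conductor-like polarizable continuum model of acetonitrile that comes to 34.2 kcal/mol.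

The standard state is my last switch. With the harmonic treatment I get a barrier in free energy (harmonic, 1 M) above the separated molecules at ωB97M-V/def2-TZVP//B3LYP-D3(BJ)/ma-def2-SVP (with p functions on hydrogen) in a conductor-like polarizable continuum model of acetonitrile that comes to 30.4 kcal/mol. With the low modes after Grimme I get a barrier in free energy (low modes after Grimme, 1 M) above the separated molecules at ωB97M-V/def2-TZVP//B3LYP-D3(BJ)/ma-def2-SVP (with p functions on hydrogen) in a conductor-like polarizable continuum model of acetonitrile that comes to 32.3 kcal/mol.

So far every count began at the separated molecules. Is there a second starting point? What do I read from there? The calculation offers a barrier in electronic energy above the complex of the two partners at ωB97M-V/def2-TZVP//B3LYP-D3(BJ)/ma-def2-SVP (with p functions on hydrogen) in a conductor-like polarizable continuum model of acetonitrile that comes to 24.0 kcal/mol. For free energy I take a barrier in free energy (harmonic, 1 M) above the complex of the two partners at ωB97M-V/def2-TZVP//B3LYP-D3(BJ)/ma-def2-SVP (with p functions on hydrogen) in a conductor-like polarizable continuum model of acetonitrile that comes to 24.8 kcal/mol.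

How far apart do the two starting points lie? Counted from the complex of the two partners the barrier in electronic energy at B3LYP-D3(BJ)/ma-def2-SVP (with p functions on hydrogen) in a conductor-like polarizable continuum model of acetonitrile is 3.4 kcal/mol higher than counted from the separated molecules. One caution: in a basis of this size each partner borrows the other's basis functions once the two are close, which lowers the complex and the transition state by a few kcal/mol against the separated molecules (basis-set superposition).

Where does the step lead? The path has a reaction energy of -19.8 kcal/mol in electronic energy between the minima at the two ends of the path at B3LYP-D3(BJ)/ma-def2-SVP (with p functions on hydrogen) in a conductor-like polarizable continuum model of acetonitrile. The step has a reaction energy of -12.1 kcal/mol in electronic energy between the minima at the two ends of the path at ωB97M-V/def2-TZVP//B3LYP-D3(BJ)/ma-def2-SVP (with p functions on hydrogen) in a conductor-like polarizable continuum model of acetonitrile.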